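Start with the bonds that have to be made and broken in this reaction: `C[C:7]1(C)[CH:4]=[CH:8][C:5](c2ccc([N+](=O)[O-])cc2)=[CH:2][S:1]1>>C[C:7](C)=[CH:4]/[CH:8]=[C:5](/c1ccc([N+](=O)[O-])cc1)[CH:2]=[S:1]`. As drawn, from left to right, this step is a six-electron ring opening of a 2H-thiopyran, in which the bond from sulfur to the saturated ring carbon breaks, to an open-chain thiocarbonyl compound with a cis middle double bond. Which bond breaks, and which bonds are made? S1-C7 breaks, and no pair of atoms that starts apart ends up joined. What does the reactant look like? You have a six-membered ring of one sulfur and five carbons. S1 is bonded to C2 and C7. C7 is the saturated ring carbon; it bears two methyl groups and has C4 as its other ring neighbour. C4 is double-bonded to C8, and C5 is double-bonded to C2. C8-C5 is the single bond between those two double bonds. C5 bears the para-nitrophenyl group, whose nitro group stands opposite the point of attachment on the benzene ring. C2, C4 and C8 each bear one hydrogen. What is new in the product? The ring is gone, and you have an open chain running from C7 to S1. S1-C2 rises to a double bond, and S1 now bears C2 alone, as the sulfur of a thiocarbonyl end. C7-C4 rises to a double bond, and C7 now stands at the far end of the chain with its two methyl groups. C8-C5 rises to a double bond in the middle of the chain. C4-C8 drops to a single bond, and C5-C2 drops to a single bond. In this class one molecule passes through the saddle point; its barriers here are measured from the reactant at its lowest located minimum, at B3LYP-D3(BJ)/def2-SVP, gas phase, on that level's own geometries and harmonic frequencies. A barrier with zero-point energy is the electronic barrier plus the change in the energy that vibrations retain at absolute zero. -1.5 kcal/mol: that is the correction of this step, whose barrier is 23.8 kcal/mol in electronic energy and 22.3 kcal/mol with zero-point energy. 53 steps counted for the class: a median correction of -1.4 kcal/mol, four in five between -1.5 kcal/mol and -1.2 kcal/mol; this step's correction lies at the lower end of that range. An estimate for a further step of the class: its electronic barrier with 1.4 kcal/mol taken off, give or take 0.2 kcal/mol; at least four counted steps in five bear that out. For this step the median correction gives 22.4 kcal/mol, the computed barrier 22.3 kcal/mol: a gap of 0.1 kcal/mol, inside the margin. With the geometries unchanged, a better level, ωB97M-V/def2-TZVP, gives this step an electronic barrier of 31.9 kcal/mol.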